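`O=[S@:8]1[O:2][CH2:5][CH:9]=[CH:6][C@@H:1]1c1ccoc1`

The bonds of this step change in one ring of the reactant, closed by S8, O2, C5, C9, C6 and C1, and the whole reaction is drawn as `O=[S@:8]1[O:2][CH2:5][CH:9]=[CH:6][C@@H:1]1c1ccoc1>>O=[S:8]=[O:2].c1cc(/[CH:1]=[CH:6]\[CH:9]=[CH2:5])co1`. As drawn, from left to right, this step is a retro-hetero-Diels-Alder loss of sulfur dioxide from a sultine to a diene. In the sultine, S8 bears a doubly bonded oxygen outside the ring and is joined by single bonds to O2 and C1. O2 is bonded to the methylene carbon C5, which is attached to C9; C9 and C6 share the ring's carbon-carbon double bond. C1 carries one hydrogen and a furyl group, attached through a ring carbon beta to the furan oxygen, and both C1 and S8 are drawn as stereocentres. Two bonds break, C1-S8 and C5-O2. O2-S8 rises to a double bond, C1-C6 and C9-C5 each rise to a double bond, and C6-C9 drops to a single bond. In the new sulfur dioxide, S8 bears two doubly bonded oxygens, one of them O2. The new open-chain diene ends in a methylene group at C5, and its furyl group on C1 stands cis to C9 across C1-C6. In this class one molecule passes through the saddle point; level, geometries and harmonic frequencies: B3LYP-D3(BJ)/def2-SVP, gas phase; both barriers count from the reactant at its lowest located minimum. This step's numbers are for its endo transition state, which lies above the exo one. A barrier with zero-point energy is the electronic barrier plus the change in the energy that vibrations retain at absolute zero. The electronic barrier of this step, 22.4 kcal/mol, becomes 20.6 kcal/mol with zero-point energy: the correction amounts to -1.8 kcal/mol. 324 steps counted for the class: a median correction of -1.7 kcal/mol, four in five between -1.9 kcal/mol and -1.5 kcal/mol; this step's correction lies inside that range. An estimate for a further step of the class: its electronic barrier with 1.7 kcal/mol taken off, give or take 0.2 kcal/mol; at least four counted steps in five bear that out. For this step the median correction gives 20.7 kcal/mol, the computed barrier 20.6 kcal/mol: a gap of 0.1 kcal/mol, inside the margin.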